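`C[NH:1][C@@H:7]1[CH2:5][CH2:8][C@@H:3]([NH:4]Cc2cccc(-c3ccncc3)c2)[CH2:6][CH2:2]1`

You are looking at a cyclohexane, a benzene and a pyridine. The pyridine sits on the benzene by a direct bond, and a methylene carbon joins the benzene to N4, which hangs on C3 of the cyclohexane. Across the ring, C7 carries N1, and N1 carries a methyl group. Here is the drawing: `C[NH:1][C@@H:7]1[CH2:5][CH2:8][C@@H:3]([NH:4]Cc2cccc(-c3ccncc3)c2)[CH2:6][CH2:2]1`

What moves? The atoms C7-C2-C6-C3-C8-C5 form the moving part. The motion is a cyclohexane ring leaving its chair. And how does the start stand? In the chair, N1 on C7 is equatorial and N4 on C3 is equatorial. The source of the structures and energies is a neural network potential, OrbMol v2.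

The forecaster had only the drawing and the motion. The forecaster saw a trans pair of nitrogens on a relaxed chair and judged that leaving it ought to cost about what it costs the bare ring. The methyl group and the long aromatic arm both pointed away from the ring, and the forecaster mistakenly thought that in the boat the pair could take roughly pseudo-equatorial seats without a severe clash, though on opposite carbons of a boat only a cis pair can have both groups pseudo-equatorial. Nitrogen at those ring positions seemed to make little difference near the barrier. The trans arrangement kept the nitrogens from meeting across the ring, which ruled out an internal hydrogen bond in the boat. The arm could fold for contact, but it could do that equally well in the chair, so it offered no real gain. The forecaster therefore settled on values near those of the parent ring.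

The potential approximates ωB97M-V with def2-TZVPD. Which forms does the path join? From the chair the ring goes over to a boat-like form. And the pucker along the way? In the chair the ring's puckering amplitude is 0.58 Å, at the saddle point 0.60 Å, in the boat-like form 0.70 Å. What does leaving the chair cost? Gas-phase electronic energy is meant, measured from the starting form. The ring crosses a barrier of 10.1 kcal/mol. One initial conformer stands behind the barrier. For the barrier the guess came to 10.6 kcal/mol, 0.5 kcal/mol too high.

And the end point? Counted from the start, the final form is 7.9 kcal/mol higher. From there, the ring pays 2.2 kcal/mol for the reverse step. For end minus start the guess was 6.0 kcal/mol, 1.9 kcal/mol too low. The other chair lies beyond this step and was not calculated.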